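Notes to self on the amino shift in `C=C(C)N(C)CN`. What the forecaster could see: the drawn structures, the list of bonds that change, the method and the medium. What it had no access to: any energy, any length, any bond order from the calculation.

The structures themselves are quick to read. The whole step is `C=[C:8](C)[N:4](C)[CH2:3][NH2:6]>>C[N:4]=[CH2:3].C=[C:8](C)[NH2:6]`. In the reactant N4 carries a methyl group, the alkene carbon C8 and the methylene carbon C3, and C3 carries the amino nitrogen N6. On the product side there are two molecules, `[CH2:3]=[N:4]C` and `C=[C:8](C)[NH2:6]`. For that, C8-N6 forms, N4-C8 breaks, C3-N6 breaks, and C3-N4 rises to a double bond. The reacting atoms N6, C3, N4 and C8 make a ring of four atoms at the transition state.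

Now the forecast. The forecaster pictured the lone pair of N6 adding to C8 while the lone pair of N4 pushes toward C3. It reasoned that a four-membered arrangement of this kind should be electronically awkward and should give poor overlap angles. The forecaster argued that the nitrogen donors on both sides would ease the step, with N4 expected to give C8 some positive character and to assist the loss of N6 from C3. The forecaster concluded that the barrier should sit below what a hydrocarbon analogue would need. The forecaster judged the overall change to be roughly thermoneutral, so it expected a central transition state. For the geometry it expected both C3-N6 and C8-N6 to be clearly stretched, with C8-N6 guessed to be the slightly shorter of the two.

Then the calculation, geometry first. The saddle point has C8-N6 at 1.60 Å and N4-C8 at 1.84 Å and C3-N6 at 1.55 Å at the transition state. Worth noting for the ring: N4-C8 at the transition state, 1.84 Å, is longer than C3-N6, 1.55 Å.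

Before any bond order, the convention: bond orders are Wiberg bond orders in the IAO basis and charges are IAO charges, at B3LYP-D3(BJ)/def2-SVP on the data set's geometries. The calculation gives C8-N6 with a bond order of 0.76 at the transition state, N4-C8 with a bond order of 0.53 and C3-N6 with a bond order of 0.85. The fourth ring bond appears as C3-N4 with a bond order of 1.10. On how far each has come: C8-N6 has made 67% of its change in bond order, and N4-C8 has made 53% of its change in bond order. The aminal bond is the odd one in the ring: C3-N6 has made 17% of its change in bond order. For the whole set, on average the three forming and breaking bonds stand at 46% of their change in bond order. The charges in the ring include a charge of 0.19 e on C8 and a charge of -0.41 e on N4.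

Energies next, and the convention for them: barriers are counted from the reactant as the data set optimised it on its own; unless something else is named they are given in electronic energy, in the gas phase, at B3LYP-D3/TZVP. The energies are the RGD1 data set's own, at B3LYP-D3/TZVP; the set assigned the saddle point to this reaction with a trained classifier and reports no path followed from it at a DFT level; bond orders and charges are ours, at B3LYP-D3(BJ)/def2-SVP on the data set's geometries. For the forward direction the calculation gives a 69.5 kcal/mol barrier in electronic energy at B3LYP-D3/TZVP in the gas phase (above the reactant as the data set optimised it on its own). For the balance of the two sides it gives a reaction energy of 11.5 kcal/mol in electronic energy at B3LYP-D3/TZVP in the gas phase (between the molecules of the two sides, each as the data set optimised it on its own). At this level, and counted to the separate products, the step is more uphill than the forecaster's guess of roughly thermoneutral. The way back comes with a reverse barrier of 57.9 kcal/mol in electronic energy at B3LYP-D3/TZVP in the gas phase (above the separate products, each as the data set optimised it on its own).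

Verdicts, item by item. On the height: the blind forecast of 38.0 kcal/mol for the barrier in electronic energy at B3LYP-D3/TZVP in the gas phase (above the reactant as the data set optimised it on its own) came out 31.5 kcal/mol too low. On the forming bond: the blind forecast of 1.95 Å for C8-N6 at the transition state came out 0.35 Å too long. On the breaking aminal bond: the forecast of 2.00 Å for C3-N6 came out 0.45 Å too long. On the look of the saddle point: the blind forecast that the transition state would be central holds: the saddle point is central.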